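In `CN1[CH2:5][CH:3]=[C:2](c2ccccc2Cl)[CH2:9]1>>Cn1[cH:5][cH:3][c:2](-c2ccccc2Cl)[cH:9]1.[H][H]`, the reacting carbons C5 and C9 are methylene carbons of a five-membered ring, and each is bonded to the ring nitrogen, which bears a methyl group. As drawn, from left to right, this step is a loss of dihydrogen from a five-membered ring (a 1,4-elimination across the ring). C5 carries H5 and one further hydrogen, and its other ring neighbour is C3, which bears a single hydrogen. C9 carries H9 and one further hydrogen, and its other ring neighbour is C2, which bears a phenyl ring with chlorine at one ortho position. The reactant `CN1[CH2:5][CH:3]=[C:2](c2ccccc2Cl)[CH2:9]1` is a dihydropyrrole, with its one ring double bond between C3 and C2. The product side holds two separate molecules: the pyrrole `Cn1[cH:5][cH:3][c:2](-c2ccccc2Cl)[cH:9]1` and dihydrogen `[H][H]`. The new bond is H5-H9, which joins a hydrogen from C5 to a hydrogen from C9. H5-C5 breaks and C9-H9 breaks, and each of these two ring carbons is left with one hydrogen. In the Kekulé form of the pyrrole, C5-C3 rises to a double bond, C2-C9 rises to a double bond and C3-C2 drops to a single bond. Only the level of the energy changes: the geometries are those of B3LYP-D3(BJ)/def2-SVP; all energies are electronic energies in the gas phase; each reaction energy is taken between the separate, relaxed molecules of the two sides. From B3LYP/def2-SVP to B3LYP-D3(BJ)/def2-SVP this step's reaction energy goes from 1.8 kcal/mol to 3.7 kcal/mol: a shift of +1.9 kcal/mol. Within the class, over 210 counted steps, shifts run from +1.4 kcal/mol to +2.1 kcal/mol in eight cases of ten, with a median of +1.7 kcal/mol; this step, one of those counted, lies inside that span. With a further step of this class in hand, the class's rule gives its reaction energy at B3LYP-D3(BJ)/def2-SVP as the one at B3LYP/def2-SVP plus 1.7 kcal/mol, give or take 0.4 kcal/mol, that span's farthest reach from its median; that margin is on the change of level alone. Applied to this step, the rule turns 1.8 kcal/mol into 3.5 kcal/mol (plus 1.7 kcal/mol), where B3LYP-D3(BJ)/def2-SVP gives 3.7 kcal/mol; the difference, 0.2 kcal/mol, is inside the margin.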